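Which bonds have to change in `[CH:4]#[N+:5][O-:9].CC(=O)/[CH:1]=[CH:8]/N(C)C>>CC(=O)[C@@H:1]1[CH:4]=[N:5][O:9][C@H:8]1N(C)C`, and how far does the barrier of this step depend on the kind of calculation?

Two bonds have to be made, C4-C1 and O9-C8, while C4-N5 goes from a triple to a double bond and C1-C8 drops to a single bond. As drawn, from left to right, this step is a 1,3-dipolar cycloaddition of a nitrile oxide to an alkene.

Let us take the two molecules in turn. The nitrile oxide is a short chain of three heavy atoms. C4 carries one hydrogen and a triple bond to N5. N5 bears a formal positive charge, and O9, at the other end of the chain, bears a formal negative charge. The two ends of this chain, C4 and O9, are the atoms that take up the new bonds.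

The alkene has its double bond between C1 and C8, and each of these carbons carries one hydrogen. C1 also carries an acetyl group, and C8 carries a dimethylamino group. The two groups are drawn trans across the double bond. So the pairing as drawn joins C4 to the acetyl-bearing carbon and O9 to the carbon with the dimethylamino group. N5-O9 is drawn as a single bond on both sides of the arrow.

In the transition state the acetyl carbonyl group is s-cis to the reacting C1-C8 double bond, and at the saddle point the reacting atoms C4, N5, O9, C8 and C1 form a ring of five atoms.

What is new in the product is a ring of five atoms with no formal charges. C1 now bears C4 beside its acetyl group and hydrogen, and C8 bears O9 beside its dimethylamino group and hydrogen.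

Both barriers are electronic energies in the gas phase, counted from the separated molecules, on geometries from B3LYP-D3(BJ)/def2-SVP. From B3LYP/def2-SVP to B3LYP-D3(BJ)/def2-SVP this step's barrier goes from 14.8 kcal/mol to 7.9 kcal/mol: by -6.9 kcal/mol. The 1,455 steps of its class computed alike show -7.7 kcal/mol in the median for that change, eight of ten between -9.1 kcal/mol and -6.3 kcal/mol: this step lies inside that span. For a next step of this class computed alike: add the class's median to the barrier at B3LYP/def2-SVP and allow for 1.4 kcal/mol: in eight of ten or more of these steps the sum lay that near the barrier at B3LYP-D3(BJ)/def2-SVP. For this step the sum is 7.1 kcal/mol and the barrier at B3LYP-D3(BJ)/def2-SVP 7.9 kcal/mol: 0.8 kcal/mol apart, within the allowance; with nothing added the two barriers lie 6.9 kcal/mol apart; this step is itself among the 1,455 steps counted.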